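Which bonds have to be made and broken, and between which labelled atoms, when `Clc1ccccc1[C:3](=[CH2:1])[N-:6][N+:8]#[C:2]c1ccccc1>>Clc1ccccc1[C:3]1=[N:6][N:8]=[C:2](c2ccccc2)[CH2:1]1` is read from left to right?

As drawn, from left to right, this step is a 1,5-electrocyclisation of an N-vinyl nitrile imine.

Let us take the bonds one at a time. One bond has to be made: C2-C1, a new carbon-carbon single bond. No bond breaks outright as drawn, and three bonds change order. C3-C1 drops to a single bond, N6-C3 rises to a double bond, and C2-N8 drops to a double bond.

Now look at the atoms that carry those changes. The reactant is an open chain of five atoms in the order C1, C3, N6, N8, C2. C1 is the methylene end of the chain, with two hydrogens and no other group, and it is joined by a double bond to C3. C3 bears the chlorophenyl ring, whose chlorine stands on the ring carbon next to the one attached to C3. N6 has two neighbours, C3 and N8, and carries a formal negative charge. N8 carries a formal positive charge and is joined by a triple bond to C2. C2, at the other end of the chain, bears a phenyl ring with no further group on it. The molecule as a whole is neutral.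

The product, `Clc1ccccc1[C:3]1=[N:6][N:8]=[C:2](c2ccccc2)[CH2:1]1`, has a new five-membered ring of three carbons and two nitrogens, closed by C2-C1, and it carries no formal charges. C1 is now a ring methylene, still with its two hydrogens, and each aryl ring stays on its own carbon.

In this class one molecule passes through the saddle point; level, geometries and harmonic frequencies: B3LYP-D3(BJ)/def2-SVP, gas phase; both barriers count from the reactant at its lowest located minimum.

Added here is the change in zero-point energy, the energy that a molecule's vibrations keep even at absolute zero.

In electronic energy 15.3 kcal/mol, with zero-point energy 14.7 kcal/mol: this reaction's correction comes to -0.6 kcal/mol.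

99 reactions of the class are counted: their median correction is -0.7 kcal/mol, and four of five run from -0.8 kcal/mol to -0.5 kcal/mol.

Among these reactions a correction of -0.7 kcal/mol brought the electronic barrier to the one with zero-point energy, within a margin of 0.2 kcal/mol, in at least four cases in five.

Here: 15.3 kcal/mol less 0.7 kcal/mol leaves 14.6 kcal/mol, against 14.7 kcal/mol computed: 0.1 kcal/mol apart, inside the margin.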